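Start with the groups around the reacting atoms in this reaction: `C[C:6](=O)[O:2]/[C:9](C)=[CH:7]\[C:8](C)=[N:4]\C1CC1>>C[C:6](=O)[N:4](C1CC1)/[C:8](C)=[CH:7]\[C:9](C)=[O:2]`. As drawn, from left to right, this step is a 1,5-shift of an acyl group from oxygen to nitrogen.

What do you have in the reactant? An open chain, with an acetyl group on O2, and C6 is the carbonyl carbon of that acetyl group. O2 sits on C9, which carries a methyl group and is double-bonded to C7. C7 bears one hydrogen and is joined to C8, which carries another methyl group and is double-bonded to N4. And what sits on N4? A cyclopropyl ring.

Which bonds change, then? O2-C6 breaks and N4-C6 forms. C8-C7 rises to a double bond, and so does C9-O2. N4-C8 drops to a single bond, and C7-C9 drops to a single bond as well. What is new in the product? N4 now bears the acetyl group beside its cyclopropyl ring, and O2 is a carbonyl oxygen on C9.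

The geometries come from B3LYP-D3(BJ)/def2-SVP; the barriers, electronic energies in the gas phase, count from the reactant at its lowest located minimum. 8.2 kcal/mol at B3LYP-D3(BJ)/def2-SVP, 9.4 kcal/mol at B3LYP-D3(BJ)/def2-TZVP: this step's barrier moves by +1.2 kcal/mol between the two. Eight of ten of the 146 steps of its class computed alike show a move between +0.8 kcal/mol and +2.7 kcal/mol, with a median of +2.0 kcal/mol: this step lies inside that span. Take the barrier at B3LYP-D3(BJ)/def2-SVP of a next step computed alike and add the median of its class; the barrier at B3LYP-D3(BJ)/def2-TZVP should lie within 1.2 kcal/mol of that: in the class itself that held for eight of ten or more of the steps. Taken as it is, this step's barrier at B3LYP-D3(BJ)/def2-SVP misses the one at B3LYP-D3(BJ)/def2-TZVP by 1.2 kcal/mol; the sum with the median, 10.2 kcal/mol, is 0.8 kcal/mol off, within the allowance. The 146 steps counted include this step.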